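Groups next to the metal first, read off this step: `[Rh+2:1]<-1<-2<-3<-4(<-[cH]5[cH]1[cH-]2[cH]4[cH]35)([O:3]C(C(C)(C)C)=[O:5])<-[n:4]1c(-c2cccc[cH:6]2)n(c(=O)c2c1cc(Cl)cc2)/N=C/c1ccccc1>>[Rh+2:1]<-1<-2<-3<-4<-5([c:6]6ccccc6-c6[n:4]5c5c(c(n6/N=C/c6ccccc6)=O)ccc(c5)Cl)(<-[cH]5[cH]4[cH]3[cH]1[cH-]52)<-[O:3]=C(C(C)(C)C)[OH:5]`. The ligands on Rh1 at the start include cyclopentadienyl and pivalate, and N4 of a quinazolinone ring holds on as well. An arrow shows a ligand atom that lends electrons to the metal, and arrows from neighbouring carbons stand together for one side-on hold. The pivalate ends in a tert-butyl group, and O5 is its carbonyl oxygen. The quinazolinone carries a chlorine on its benzo ring, a benzylideneamino arm on its other ring nitrogen, and a phenyl group on the carbon bonded to N4. C6 is an ortho carbon of that phenyl group, and H6 is the atom it holds. In the drawing Rh1-C6 and H6-O5 form while C6-H6 breaks. What happens here is a carbon-hydrogen cleavage at rhodium in which a bound carboxylate takes the hydrogen. Rh1, C6, the two carbons between them and N4 then make a five-membered ring, and the pivalate has become pivalic acid, still on Rh1 through O3. Both energies and geometries are those of OrbMol v2 (a neural network potential).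

The drawing leaves several things open. How far is C6 from Rh1 before the step begins? Where does H6 sit at the top of the barrier, nearer C6 or nearer O5? Does it travel along a line or around a bend? What happens to the hold of O3 on the metal as O5 takes the hydrogen? What angle does the new ring set at the metal? And what does the whole step cost, and what comes back?

At the start C6 touches Rh1, a contact that is not drawn. Rh1-C6 passes from 2.54 Å in the starting form to 2.20 Å at the top of the barrier and to 2.01 Å in the final form. C6-H6 is 1.08 Å in the starting form and 1.30 Å at the top of the barrier, and at the top of the barrier H6-O5 is 1.35 Å, in the final form 0.98 Å. The angle C6-H6-O5 is 168° at the top of the barrier. Rh1-O3 runs from 2.02 Å through 2.06 Å at the top of the barrier to 2.14 Å. The angle N4-Rh1-C6 is 77° at the top of the barrier and 78° in the final form, and the angle O3-Rh1-C6 is 100° at the top of the barrier.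

Next, the energies, along with what sits under them. The system is a singly charged cation, treated without a counterion. OrbMol v2 imitates ωB97M-V/def2-TZVPD; a small network trained at this level on like steps corrected the electronic energies. Zero-point energy is left out of the electronic energies, while a hydrogen moves in this step. Counting starts at the starting minimum, in gas-phase electronic energy. The climb here is a 7.2 kcal/mol barrier. A single starting conformer underlies the barrier. The step ends 12.3 kcal/mol below its start, and getting back up takes 19.5 kcal/mol for the reverse step. The start is the form with one carboxylate arm free, and the cost of reaching it from the chelate is left out. The earlier and later steps of the cycle were not computed.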